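`Fc1c(F)c(F)c([N:2]=[N+:7]=[N-:6])c(F)c1F.C[C:9](C)=[CH:1]OC(F)(F)F`

One change only: the group on N2. The pentafluorophenyl member starts from `[N-:6]=[N+:7]=[N:2]c1c(F)c(F)c(F)c(F)c1F`, where N2 carries a six-membered carbon ring bearing five fluorine atoms. The methoxymethyl member starts from `COC[N:2]=[N+:7]=[N-:6]`, where N2 carries a methylene group with a methoxy group on it. The partner in both is `C[C:9](C)=[CH:1]OC(F)(F)F`, with a trifluoromethoxy group on C1 and two methyl groups on C9.

Drawn out, the pentafluorophenyl reaction is `Fc1c(F)c(F)c([N:2]=[N+:7]=[N-:6])c(F)c1F.C[C:9](C)=[CH:1]OC(F)(F)F>>C[C:9]1(C)[N:6]=[N:7][N:2](c2c(F)c(F)c(F)c(F)c2F)[C@H:1]1OC(F)(F)F` and the methoxymethyl reaction is `COC[N:2]=[N+:7]=[N-:6].C[C:9](C)=[CH:1]OC(F)(F)F>>COC[N:2]1[N:7]=[N:6][C:9](C)(C)[C@H:1]1OC(F)(F)F`. Reading these: the azide chain runs N2, N7, N6, and its two ends add across C1 and C9. Two bonds form, N2-C1 and N6-C9, and a five-membered ring closes. C1-C9 drops to a single bond, and N2-N7 drops to a single bond too. The varied group therefore sits directly on an atom that gains a bond, while N6 lies at the other end of the chain, with N7 in between.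

Open questions for these notes: does the swap on N2 move the barrier, and in which direction? How far has each new bond come at the saddle point? Where does the step end?

Energies need a common footing. The setting, unless another is named: electronic energy, ωB97M-V/def2-TZVP//B3LYP-D3(BJ)/def2-SVP, the gas phase, with a barrier measured from the separated molecules. For the barrier itself, from the methoxymethyl member to the pentafluorophenyl member the barrier in electronic energy above the separated molecules at ωB97M-V/def2-TZVP//B3LYP-D3(BJ)/def2-SVP in the gas phase goes down by 3.1 kcal/mol, from 21.7 kcal/mol to 18.6 kcal/mol.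

Now the saddle points, one member beside the other. In each, the reacting atoms form a ring of five atoms. To compare bond progress, I need the scale: the bond orders are of Wiberg's kind, in the IAO basis, at B3LYP-D3(BJ)/def2-SVP. The group stands on N2. The bond to ask about is therefore N2-C1, and then N6-C9 at the other end of the chain. How far has each come in the two members, and how evenly do they change? On all of this, the two members are about the same in the mean share of their change in bond order that the two forming bonds have made, the share of its change in bond order that N2-C1 has made, the share of its change in bond order that N6-C9 has made and the synchronicity, all at the transition state. As for the place on the path, the transition state is early in both members.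

Then the end of the step, the ring `CC1(C)N=NN(c2c(F)c(F)c(F)c(F)c2F)[C@H]1OC(F)(F)F` in the pentafluorophenyl case and `COCN1N=NC(C)(C)[C@H]1OC(F)(F)F` in the methoxymethyl case. Here the reaction energy in electronic energy between the separate, relaxed molecules of the two sides at ωB97M-V/def2-TZVP//B3LYP-D3(BJ)/def2-SVP in the gas phase for the methoxymethyl member, -36.5 kcal/mol, and that for the pentafluorophenyl member, -36.1 kcal/mol, are about the same.

Last, another look at the two barriers, to set beside the pair above. The barrier in electronic energy above the separated molecules at B3LYP-D3(BJ)/def2-SVP in the gas phase for the pentafluorophenyl member, 12.3 kcal/mol, is lower than that for the methoxymethyl member, 14.3 kcal/mol.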